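Take the bonds to be made and broken, by their labels, from this step: `C[C:1](=[O:3])[C:6](O)(O)[CH:7]=O>>C[C:1]([O:3][CH:7]=O)=[C:6](O)O`. C7-O3 has to be made and C6-C7 has to be broken. What is called its class here: steps of two public data sets, computed anew, whose bonds form, break and change in order between the same elements and in the same pattern as this one's.

What is the reactant? It is an open chain of four carbon atoms: a methyl group, then C1, C6 and C7. C1 is a ketone carbon: it bears the methyl group, a double bond to O3 and a single bond to C6. C6 stands between C1 and C7 and bears two hydroxyl groups, and it has no hydrogen. C7 is an aldehyde carbon: it bears one hydrogen, a double bond to its own oxygen and the single bond to C6.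

What has to happen at these atoms? C7 parts from C6 and takes O3 as its new partner, and it carries its hydrogen and its double-bonded oxygen with it. C6-C1 rises to a double bond. C1-O3 drops to a single bond. Which atoms are reacting, then? There are four: C1, O3, C7 and C6, and at the saddle point they form a ring of four atoms.

And what is new in the product? O3 now bridges C1 and C7, so the formyl group stands on oxygen, and C1 and C6 are joined by a carbon-carbon double bond. C1 still bears its methyl group, and C6 still bears both hydroxyl groups, each with its hydrogen.

On geometries from B3LYP-D3(BJ)/def2-SVP throughout: electronic energies in the gas phase, with barriers from the minimum at the reactant end of the path. This step's barrier is 45.0 kcal/mol at B3LYP/def2-SVP and 45.6 kcal/mol at B3LYP-D3(BJ)/def2-SVP: it moves by +0.6 kcal/mol. The 241 steps of its class computed alike show +0.3 kcal/mol in the median for that change, eight of ten between -0.4 kcal/mol and +0.7 kcal/mol: this step lies inside that span. The class's median move, +0.3 kcal/mol, is small: what counts on a next step of this class computed alike is the allowance: the barrier at B3LYP/def2-SVP with the median added came within 0.7 kcal/mol of the barrier at B3LYP-D3(BJ)/def2-SVP in eight of ten or more of these steps. On this step itself 45.0 kcal/mol with the median added gives 45.3 kcal/mol, 0.3 kcal/mol from the 45.6 kcal/mol at B3LYP-D3(BJ)/def2-SVP: within that allowance; taken as it is, the barrier at B3LYP/def2-SVP misses that at B3LYP-D3(BJ)/def2-SVP by 0.6 kcal/mol; this step is one of the 241 steps counted.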